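Notes to self on the formyl shift in `C[C:3]1=[N:6][O:2][CH:1]([CH:4]=O)C1`. Start with what the drawing shows. The ring has five members. C1 carries the aldehyde carbon C4 and is bonded to the ring oxygen O2. O2 is bonded to N6, and N6 is double-bonded to C3, which carries a methyl group. A ring methylene sits between C1 and C3, so these two carbons are not directly joined. In the product `C[C@@:3]1([CH:4]=O)C[CH-:1][O+:2]=[N:6]1` the formyl group stands on C3, next to the methyl group. C1 is drawn with a negative charge, O2 with a positive charge, and the double bond is drawn between O2 and N6. With labels the whole step is `C[C:3]1=[N:6][O:2][CH:1]([CH:4]=O)C1>>C[C@@:3]1([CH:4]=O)C[CH-:1][O+:2]=[N:6]1`. C1-C4 breaks and C3-C4 forms. No other atom leaves or joins the ring.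

Now what one would expect with no numbers at hand. The forecaster pictured a bridged arrangement with C4 between C1 and C3, and it reasoned that a shift of this kind through a four-centre array should be orbitally awkward and costly. The forecaster argued that the charge-separated product should lie high above the neutral ring in the gas phase, so the barrier was expected to be very large. From that same climb the forecaster inferred that the transition state should come late and look like the product. On sequence, the forecaster reasoned that the formyl group should loosen from C1 before it reaches bonding distance to C3, on the mistaken premise that the lone pairs on the neighbouring oxygen could support the negative character growing on C1 (such lone pairs stabilise an adjacent positive charge, not a negative one). It thought that C1-C4 would therefore change before C3-C4. The forecaster still expected the two changes to stay coupled through a single transition state, without a pause, so that the path would run in one stage.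

Conventions, to be fixed here once: barriers are counted from the minimum at the reactant end of the path; unless something else is named they are given in electronic energy, in the gas phase, at B3LYP-D3(BJ)/def2-SVP. Also, charges are IAO charges and bond orders are Wiberg bond orders in the IAO basis.

Walking the path from the reactant end, the thing to watch is where C4 stands between its old partner and its new one. At a point near the start of the stretch, 23% into the stretch of the path in which the bonds change, the electronic energy at B3LYP-D3(BJ)/def2-SVP in the gas phase stands at 33.7 kcal/mol above the minimum at the reactant end of the path; C3-C4 is 2.25 Å long (bond order 0.11), C1-C4 is 1.81 Å long (0.77).

Next look at the top of the profile, again at the two distances from C4 and their bond orders. There, 64% into that stretch the energy stands at 59.4 kcal/mol; C3-C4 is 1.82 Å long (bond order 0.59), C1-C4 is 2.21 Å long (0.32).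

Where along the bond changes does the top lie? The blind forecast that the transition state would be late holds: judged by how far the bond changes have come, the transition state is late.

How high is it? At the level of the geometry, the top of the profile corresponds to a barrier in electronic energy above the minimum at the reactant end of the path at B3LYP-D3(BJ)/def2-SVP in the gas phase that comes to 59.4 kcal/mol. A single point on the same geometry yields a barrier in electronic energy above the minimum at the reactant end of the path at ωB97M-V/def2-TZVP//B3LYP-D3(BJ)/def2-SVP in the gas phase that comes to 63.2 kcal/mol. On the height: the blind forecast of 58.0 kcal/mol for the barrier in electronic energy above the minimum at the reactant end of the path at B3LYP-D3(BJ)/def2-SVP in the gas phase lies 1.4 kcal/mol under the calculated value and counts as a hit.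

Is there any pause on the way across? The blind forecast that the path would run in one stage holds: along the path the bonds change in one stage.

That leaves the sequence of the two bonds to C4, for which the midpoints are worth noting down: C1-C4 is half changed at 52% of the stretch of the path in which the bonds change, and C3-C4 is half changed at 56% of that stretch. As for which goes ahead, the blind forecast that C1-C4 would change before C3-C4 along the path stays open: the calculation does not settle it.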